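The first structure is `CC(CO)C(=O)O`, with labels `C[CH:6]([CH2:8][OH:3])[C:4](O)=[O:9]`. What does the drawing hold? A central carbon, C6, bears a methyl group, a hydroxymethyl group and a carboxylic acid group. In the hydroxymethyl group C8 carries Ha and the oxygen O3, and O3 carries H3. In the acid group C4 is doubly bonded to O9 and singly bonded to a hydroxyl oxygen.

What does the opening step change? In step 1 C4-Ha and O9-H3 form and C8-Ha and O3-H3 break. Two hydrogens sit on the hydroxymethyl group in the reactant and on the acid group in the product. Ha is on carbon in both pictures, and H3 is on oxygen in both.

What molecule does that give? The product is `CC(C=O)C(O)O`, with labels `C[CH:6]([CH:8]=[O:3])[CH:4](O)[OH:9]`, and it is one molecule. C8 now has one hydrogen and a double bond to O3, which makes it an aldehyde group. C4 bears Ha, the hydroxyl group it had, and a new hydroxyl group made of O9 and the former H3. Between the two drawings C8-O3 rises to a double bond and C4-O9 drops to a single bond. C6 keeps its three carbon neighbours and its own hydrogen.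

What does the saddle point of this step look like? The reacting atoms form a ring of six atoms there: C8, Ha, C4, O9, H3 and O3. C6 stands outside that ring and ties C8 to C4. The optimised structure has C8-Ha at 1.41 Å and O3-H3 at 1.56 Å and C4-Ha at 1.57 Å and O9-H3 at 1.04 Å at the saddle point of step 1. For what comes next: the charges are IAO charges and the bond orders are of Wiberg's kind, in the IAO basis, at B3LYP-D3(BJ)/def2-SVP on the data set's geometries.

What do the bond orders show in that picture? For the two breaking bonds the calculation finds C8-Ha with a bond order of 0.48 at the saddle point of step 1 and O3-H3 with a bond order of 0.21. The two forming bonds come as C4-Ha with a bond order of 0.35 and O9-H3 with a bond order of 0.64. The two carbon-oxygen bonds of the ring appear as C4-O9 with a bond order of 1.20 and C8-O3 with a bond order of 1.43.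

How high is this step? A barrier counts from the side before its step, each molecule optimised on its own; all energies are electronic energies, without zero-point or thermal corrections, at B3LYP-D3/TZVP in the gas phase. The energies are the RGD1 data set's own, at B3LYP-D3/TZVP; the set tied each saddle point to its reaction by a trained classifier and reports no path followed from any of them at a DFT level; bond orders and charges are ours, at B3LYP-D3(BJ)/def2-SVP on its geometries. The data set lists step 1 in the opposite direction: there the side told here as the reactant is listed as the product, and the barrier told here is counted from the data set's own energies of the saddle point and of that side. The climb comes out as a barrier of 69.7 kcal/mol for step 1. Beside it stands a reaction energy of 18.4 kcal/mol for step 1.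

Which atom is which in the second step? Our convention, and no finding, settles which of several like atoms carries a label into the next step; apart from that an atom keeps its label through the whole chain.

What does the second step change? Its reactant is `C[CH:6]([CH:8]=[O:3])[CH:4](O)[OH:9]`. There C6 is bonded to C8 of the aldehyde group and to C4, and C4 bears Ha and two hydroxyl groups. In step 2 C8-Ha forms and C4-Ha and C6-C8 break.

What does that give? It gives two molecules: `CC=C(O)O`, with labels `C[CH:6]=[C:4](O)[OH:9]`, and `C=O`, with labels `[CH2:8]=[O:3]`. Between reactant and product C4-C6 rises to a double bond. C4 keeps both hydroxyl groups, and C6 keeps its methyl group and its one hydrogen. In the second molecule C8 is doubly bonded to O3 and bears two hydrogens, Ha among them: this is formaldehyde.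

What does the saddle point of the second step look like? The reacting atoms form a ring of four atoms: C8, Ha, C4 and C6. The computed geometry shows C8-Ha at 1.26 Å and C4-Ha at 1.74 Å and C6-C8 at 1.63 Å at the saddle point of step 2. For the two bonds to Ha the bond orders give C8-Ha with a bond order of 0.63 and C4-Ha with a bond order of 0.20. The two carbon-carbon bonds of the ring come as C6-C8 with a bond order of 0.80 and C4-C6 with a bond order of 1.04.

How high is the second step? Its computed climb is a barrier of 65.2 kcal/mol for step 2. With it comes a reaction energy of 28.0 kcal/mol for step 2. The way back from the two products meets a reverse barrier of 37.2 kcal/mol for step 2.

What has changed over the whole chain? From the first structure to the last, by the labels: O9-H3 is there at the end and was not at the start; O3-H3 and C6-C8 were there at the start and are not at the end; C4-Ha forms and breaks again on the way; C8-Ha breaks and forms again on the way.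

Now the energies of the chain as a whole. We have joined these steps, which the data set holds as separate entries: one entry's product is the next entry's reactant, and its energies in the two entries agree within 0.05 kcal/mol. The numbers do not say that a molecule would take this road.

On the two measures of height: the largest barrier is step 1's, 69.7 kcal/mol; the largest rise, 83.6 kcal/mol, runs from the starting molecule to step 2's saddle point: judged by electronic energy, no step of this chain is called the slowest.

On the top of this road: the saddle point of step 2, 83.6 kcal/mol above the starting molecule, is the highest point of this chain.

On where this road stops: the end of this chain lies 46.4 kcal/mol above the starting molecule.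

At the joint between the two steps: from the product of step 1 the way back is lower than the way on: 51.3 kcal/mol back over step 1's saddle point, 65.2 kcal/mol on over step 2's.

On the rise: from the starting molecule to the saddle point of step 2 this chain rises by 83.6 kcal/mol: the largest rise from any of its points to a later saddle point.

How is that height made up? Step 2's barrier, 65.2 kcal/mol, is counted from the product of step 1, which lies 18.4 kcal/mol above the starting molecule: so the saddle point of step 2 lies 83.6 kcal/mol above the starting molecule.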